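`CC(=O)[C:1](=[O:2])[CH2:7][Si:3](C)(C)C`

A trimethylsilyl group and a carbonyl carbon flank the methylene carbon C7 in the reactant `CC(=O)[C:1](=[O:2])[CH2:7][Si:3](C)(C)C`, and the product of the step as drawn is `CC(=O)[C:1]([O:2][Si:3](C)(C)C)=[CH2:7]`. As drawn, from left to right, this step is a 1,3-shift of a silyl group from carbon to oxygen. Reactant and product are isomers, and neither carries a formal charge as drawn. The reactant is an open-chain diketone with two adjacent carbonyl groups: an acetyl group, and the carbonyl group made up of C1 and O2. C1 has three partners in the reactant: O2 through a double bond, and the acetyl carbon and C7 through single bonds. C7 bears two hydrogens, and its other partner is Si3, which also carries three methyl groups. The product is a silyl enol ether with an acetyl group on C1: O2 stands between C1 and Si3, and C7 is a methylene end. Si3 passes from C7 to O2: Si3-O2 is the new bond, and Si3-C7 is lost. C7-C1 rises to a double bond, and C1-O2 drops to a single bond. Reaction energies are differences between the reactant and the product, each at its lowest located minimum; the comparison is of electronic energies in the gas phase; the two levels differ in how the energy is computed, not in the structures: the geometries are those of B3LYP-D3(BJ)/def2-SVP. This step's reaction energy is -11.4 kcal/mol at B3LYP-D3(BJ)/def2-SVP and -12.2 kcal/mol at ωB97M-V/def2-TZVP; that is a shift of -0.8 kcal/mol. Among the 203 steps counted for this class, the median shift is -1.8 kcal/mol, with eight of ten between -2.6 kcal/mol and -0.4 kcal/mol; this step, one of those counted, lies inside that span. For a further step of this class, the class's rule gives that step's reaction energy at ωB97M-V/def2-TZVP as the one at B3LYP-D3(BJ)/def2-SVP less 1.8 kcal/mol, give or take 1.4 kcal/mol (how far that span reaches from its median); such a margin covers the move from one level to the other and says nothing of the error left at the second. For this step the rule yields -11.4 kcal/mol less 1.8 kcal/mol, that is -13.2 kcal/mol; the calculation at ωB97M-V/def2-TZVP has -12.2 kcal/mol; the difference, 1.0 kcal/mol, is inside the margin.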